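An amide carbonyl stands at one end of this short chain and a terminal alkene at the other: `C=[CH:3]CC(N)[C:1](N)=[O:7]>>C=[C:3]1CC(N)[C:1]1(N)[OH:7]`. This step is classed by the bonds that change in it: a carbon-carbon bond forms, a hydrogen-oxygen bond forms, a carbon-hydrogen bond breaks and a carbon-oxygen double bond becomes a single bond; the other members are steps that start from one molecule, taken from two public data sets and computed anew, that share this pattern. For the class it counts which bonds change and which of them share an atom, nothing else in the molecule; no member has more than 10 non-hydrogen atoms. The reactant `C=[CH:3]CC(N)[C:1](N)=[O:7]` is a chain of five carbons. C1 is the amide carbon: it carries O7 through a double bond, an amino group and the neighbouring chain carbon, which bears a second amino group and one hydrogen. A methylene link joins that carbon to C3. C3 is the inner carbon of the alkene: it carries H3, the methylene link and a double bond to the methylene end of the chain. In the step, C3-H3 breaks and O7-H3 forms, which puts H3 on the oxygen. C1-C3 forms, and C1-O7 drops to a single bond. At the saddle point, C1, C3, H3 and O7 form a ring of four atoms. What is new in the product `C=[C:3]1CC(N)[C:1]1(N)[OH:7]` is a ring of four carbons, closed by C1-C3. C1 now bears a hydroxyl group beside its amino group, and C3 bears two ring bonds and the double bond to the methylene end, which lies outside the ring. The two barriers are taken from the minimum at the reactant end of the path; one level serves throughout, B3LYP-D3(BJ)/def2-SVP in the gas phase, for geometries and harmonic frequencies too; in this class one molecule passes through the saddle point. A barrier with zero-point energy is the electronic barrier plus the change in the energy that vibrations retain at absolute zero. The electronic barrier of this step, 81.2 kcal/mol, becomes 78.3 kcal/mol with zero-point energy: the correction amounts to -2.9 kcal/mol. 96 steps counted for the class: a median correction of -3.5 kcal/mol, four in five between -4.5 kcal/mol and -2.6 kcal/mol; this step's correction lies inside that range. On a further step of the class take 3.5 kcal/mol off the electronic barrier and keep a margin of 1.0 kcal/mol: that held in at least four of five counted steps. What the median correction gives here, 77.7 kcal/mol, misses the computed 78.3 kcal/mol by 0.6 kcal/mol: inside the margin.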